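`C[C:5]1(C)[CH:8]=[C:2](c2cccc([N+](=O)[O-])c2)[CH:1]=[CH:7][S:3]1>>C[C:5](C)=[CH:8]/[C:2](c1cccc([N+](=O)[O-])c1)=[CH:1]\[CH:7]=[S:3]`

`C[C:5]1(C)[CH:8]=[C:2](c2cc(F)cc(F)c2)[CH:1]=[CH:7][S:3]1>>C[C:5](C)=[CH:8]/[C:2](c1cc(F)cc(F)c1)=[CH:1]\[CH:7]=[S:3]`

Taken from left to right as drawn, each of the two reactions is a six-electron ring opening of a 2H-thiopyran, in which the bond from sulfur to the saturated ring carbon breaks, to an open-chain thiocarbonyl compound with a cis middle double bond.

One change separates the two structures: the aryl group on C2. The 3-nitrophenyl member has one nitro group on that phenyl ring, meta to the ring carbon bonded to C2; the 3,5-difluorophenyl member has two fluorine atoms there, both meta to that carbon.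

Left-hand side, both members: a closed ring running S3, C5, C8, C2, C1, C7 and back to S3, with two methyl groups on C5, the saturated ring carbon. Right-hand side, both members: an open chain with a thiocarbonyl end at S3 and a dimethyl-substituted alkene end at C5.

Now the bonds, told once because they are identical in the two members. S3-C5 breaks, and the right-hand side has nothing joining those two atoms. S3-C7 rises to a double bond. C5-C8 rises to a double bond. C2-C1 rises to a double bond. C8-C2 drops to a single bond. C1-C7 drops to a single bond.

Where the changed group stands, on each side: on C2, which is itself an atom whose bonds change, as an end of both C8-C2 and C2-C1. Counted along the chain, C2 is two bonds from C5 and three from S3, the ends of the broken bond. The nitro group and the fluorine atoms stand further off, on the phenyl ring.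

Lower means more negative or less positive, and a lower member is named only where the two differ by more than 1.0 kcal/mol; reactants and products keep the structures optimised at B3LYP-D3(BJ)/def2-SVP, at whichever level their energy is computed; either member's reaction energy is a difference between the reactant and the product, each at its lowest located minimum: right-hand side less left-hand side; the four reaction energies are electronic energies, computed for the gas phase.

At B3LYP-D3(BJ)/def2-SVP the 3-nitrophenyl member shows a reaction energy of 15.1 kcal/mol, the 3,5-difluorophenyl member one of 13.2 kcal/mol: the 3,5-difluorophenyl member is lower in reaction energy by 1.9 kcal/mol.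

The 3-nitrophenyl member has a reaction energy of 15.0 kcal/mol at B3LYP-D3(BJ)/def2-TZVP, the 3,5-difluorophenyl member one of 12.2 kcal/mol: a difference of 2.8 kcal/mol, and the 3,5-difluorophenyl member lies lower.

On paper, the 3,5-difluorophenyl member's reaction forwards and the 3-nitrophenyl member's backwards add up to an exchange, whose energy is the 3,5-difluorophenyl member's reaction energy less the 3-nitrophenyl member's.

From B3LYP-D3(BJ)/def2-SVP to B3LYP-D3(BJ)/def2-TZVP, -0.1 kcal/mol is the shift of the 3-nitrophenyl member's reaction energy and -1.0 kcal/mol that of the 3,5-difluorophenyl member's; that takes the difference from -1.9 kcal/mol to -2.8 kcal/mol: a change of 0.9 kcal/mol.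

In this class, where 263 pairs of 242 reactions are counted, the median sizes are 0.6 kcal/mol for the shift of a reaction energy and 0.4 kcal/mol for the change of a difference; in eight pairs out of ten the change stays at 0.7 kcal/mol or less; of 222 pairs with a lower member at B3LYP-D3(BJ)/def2-SVP, that member is still the lower at B3LYP-D3(BJ)/def2-TZVP in 216, the other one in none, and the call is too close in 6; this pair is one of the pairs counted for the class.

On a further pair from this class, the difference at B3LYP-D3(BJ)/def2-SVP is kept as the estimate at B3LYP-D3(BJ)/def2-TZVP, with 0.7 kcal/mol either way covering eight cases out of ten; the lower member stays the lower in 216 of 222 pairs that can be ranked; one reaction energy alone shifts by 0.6 kcal/mol in the median, more than the 0.4 kcal/mol of a difference but short of double; whether either level is right in itself, these counts do not say.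

Carried over unchanged, this pair's difference would be off by 0.9 kcal/mol, outside the 0.7 kcal/mol allowed; the 3,5-difluorophenyl member stays the lower member, at B3LYP-D3(BJ)/def2-SVP and at B3LYP-D3(BJ)/def2-TZVP.

How often such an estimate holds was counted on some computed cases of the class; for further cases it may hold less often.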